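Let us start with the bonds that have to be made and broken, and for their labels you need the reaction in front of you: `C[Si](C)(C)C[C:6]([CH:2]=[CH2:8])=[N+:1]=[N-:7]>>C[Si](C)(C)C[C:6]1=[CH:2][CH2:8][N:7]=[N:1]1`. The step drawn here, read from left to right, is a 1,5-electrocyclisation of a vinyldiazo compound to a 3H-pyrazole.

What do you see on the left? C6 carries the diazo unit: a double bond joins C6 to N1, and a second double bond joins N1 to N7. N1 has a formal plus charge and N7 a formal minus charge. C6 also carries two carbon groups. One is a vinyl group, in which C2, with one hydrogen, is doubly bonded to the terminal methylene carbon C8. The other is a trimethylsilylmethyl group: its methylene carbon links C6 to a silicon atom that bears three methyl groups.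

Which bond has to be made? C8-N7 forms, joining the terminal carbon of the vinyl group to the terminal nitrogen of the diazo unit. Which bond has to be broken? None does: each pair of atoms bonded on the left is still bonded on the right. The double bonds are drawn in new places. C2-C6 rises to a double bond. C8-C2 drops to a single bond. C6-N1 drops to a single bond. And N1-N7? You find it drawn as a double bond on both sides of the arrow.

What is new on the right? A five-membered ring with no formal charges. C8 is now a ring methylene bonded to N7, and the trimethylsilylmethyl group stands on C6, a ring carbon bonded to N1.

Electronic energies in the gas phase, barriers from the reactant at its lowest located minimum; both levels on geometries from B3LYP-D3(BJ)/def2-SVP. At B3LYP-D3(BJ)/def2-SVP this step's barrier is 23.2 kcal/mol, at B3LYP-D3(BJ)/def2-TZVP 23.1 kcal/mol: a move by -0.1 kcal/mol. Its class, 54 steps computed alike, has a median of 0.0 kcal/mol for that change, with eight of ten from -0.8 kcal/mol to +0.2 kcal/mol: this step lies inside that span. The class's median move, 0.0 kcal/mol, is small: what counts on a next step of this class computed alike is the allowance: the barrier at B3LYP-D3(BJ)/def2-SVP with the median added came within 0.8 kcal/mol of the barrier at B3LYP-D3(BJ)/def2-TZVP in eight of ten or more of these steps. For this step too the sum came within the allowance: 23.2 kcal/mol, 0.1 kcal/mol from its barrier at B3LYP-D3(BJ)/def2-TZVP.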